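These notes start from what sits at the reacting atoms in `COCC[S:8]C.C1CC1[C:2](=[O:9])[O:5][OH:7]>>COCC[S@:8](C)=[O:7].C1CC1[C:2]([OH:9])=[O:5]`. As drawn, from left to right, this step is an oxidation of a sulfide or thiophene at sulfur by a peracid.

On the left, `COCC[S:8]C` is the sulfide. Its S8 carries a methyl group and a methoxyethyl chain, whose methylene carbons separate S8 from the ether oxygen. S8 has no bond to oxygen here. The partner, `[O:9]=[C:2]([O:5][OH:7])C1CC1`, is the peracid. Its C2 bears the cyclopropane ring, a three-membered ring of carbons, along with a doubly bonded O9 and a singly bonded O5. O5 is joined to O7, and O7 carries H7. All the species are drawn neutral.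

Now the bonds. S8-O7 forms, and this is the oxygen that passes from the peracid to sulfur. O7-O5 breaks. O7-H7 breaks as well, and H7 does not stay on the peroxy end: H7-O9 forms, on the oxygen that was doubly bonded to C2. Two bonds form and two break in this one step. Around C2, O5-C2 rises to a double bond and C2-O9 drops to a single bond. The bonds of the cyclopropane ring and of the methoxyethyl chain stay as drawn.

New on the right are a sulfoxide, `COCC[S@:8](C)=[O:7]`, with O7 on S8 and a defined configuration drawn at sulfur, and the carboxylic acid `[O:5]=[C:2]([OH:9])C1CC1`, with O5 as its carbonyl oxygen and the former H7 on O9.

On geometries from B3LYP-D3(BJ)/def2-SVP throughout: electronic energies in the gas phase, with barriers from the complex of the two partners. From the separated molecules this step's barrier at B3LYP-D3(BJ)/def2-SVP reads 1.1 kcal/mol; they first bind to a complex 12.3 kcal/mol below them, and from that complex the barriers here are counted. The depth of the complex is no sharp number here: in a double-zeta basis close partners borrow each other's basis functions, and that lowers both the complex and the transition state by a few kcal/mol against the separated molecules. The barrier of this step: 13.4 kcal/mol at B3LYP-D3(BJ)/def2-SVP; 21.2 kcal/mol at ωB97M-V/def2-TZVP; the move, +7.8 kcal/mol. The class's own record, 75 steps computed alike: a median move of +6.7 kcal/mol, eight of ten from +6.0 kcal/mol to +8.0 kcal/mol: this step lies inside that span. Add the class's median to a barrier at B3LYP-D3(BJ)/def2-SVP: in eight of ten or more of these steps the sum lay within 1.3 kcal/mol of the barrier at ωB97M-V/def2-TZVP; on a next step of the class allow for as much. For this step too the sum came within the allowance: 20.1 kcal/mol, 1.1 kcal/mol from its barrier at ωB97M-V/def2-TZVP; with nothing added the two barriers lie 7.8 kcal/mol apart; this step is itself among the 75 steps counted.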